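`N#CC[N:8]=[N+:2]=[N-:9].CC[C:6]#[C:3]C(=O)OC`

A cyanomethyl group sits on N8 of the azide, and the alkyne carries an ethyl group on C6 and a methyl ester group on C3: `N#CC[N:8]=[N+:2]=[N-:9].CC[C:6]#[C:3]C(=O)OC>>CC[c:6]1[n:9][n:2][n:8](CC#N)[c:3]1C(=O)OC`. The step drawn here, read from left to right, is a 1,3-dipolar cycloaddition of an azide to an alkyne. The azide `N#CC[N:8]=[N+:2]=[N-:9]` is an unbranched chain of three nitrogen atoms, N8, N2 and N9, with the formal positive charge on the central atom N2 and the formal negative charge on the terminal atom N9. The alkyne `CC[C:6]#[C:3]C(=O)OC` has its triple bond between C3 and C6, and neither of these carbons bears hydrogen. Two bonds form, N8-C3 and N9-C6, and they join the two ends of the azide chain to the two ends of the triple bond. C3-C6, triple in the alkyne, and N2-N8 and N2-N9, double in the azide, all become ring bonds. The product `CC[c:6]1[n:9][n:2][n:8](CC#N)[c:3]1C(=O)OC` is a five-membered ring of three nitrogen and two carbon atoms with no formal charge, in which N8 bears the cyanomethyl group, C3 the ester group and C6 the ethyl group. In this class two molecules meet at the saddle point; level, geometries and harmonic frequencies: B3LYP-D3(BJ)/def2-SVP, gas phase; both barriers count from the separated molecules. The energy that vibrations keep at absolute zero, the zero-point energy, differs between starting point and saddle point: that difference is added to the electronic barrier. This step has an electronic barrier of 10.9 kcal/mol; with zero-point energy it stands at 11.7 kcal/mol: a correction of +0.8 kcal/mol. In the 177 steps counted for this class the median correction is +0.7 kcal/mol, four in five from +0.5 kcal/mol to +0.9 kcal/mol; this step's correction lies inside that range. Adding 0.7 kcal/mol to the electronic barrier of each of these steps gave the one with zero-point energy to within 0.2 kcal/mol in at least four cases in five: the margin to keep. Here: 11.6 kcal/mol by the sum, 11.7 kcal/mol by the calculation: 0.1 kcal/mol apart, inside the margin.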